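`O=[C:5]([CH3:4])[N-:2][O:6][C:8](=O)C1OCCO1`

Let us put the bonds on the board: C4-N2 has to form, and C4-C5 and N2-O6 have to break, in the step `O=[C:5]([CH3:4])[N-:2][O:6][C:8](=O)C1OCCO1>>O=[C:5]=[N:2][CH3:4].O=[C:8](C1OCCO1)[O-:6]`. The step drawn here, read from left to right, is a Lossen rearrangement of an O-acyl hydroxamate anion to an isocyanate and a carboxylate ion.

Take the anion `O=[C:5]([CH3:4])[N-:2][O:6][C:8](=O)C1OCCO1` atom by atom. N2 bears the negative charge and has two neighbours, C5 and O6. C5 carries the methyl carbon C4 and a carbonyl oxygen. O6 links N2 to C8, and C8 has a carbonyl oxygen of its own. The far end of the anion is a five-membered ring holding two oxygens, and the drawing leaves that ring untouched.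

To the right of the arrow stand two species. In `O=[C:5]=[N:2][CH3:4]` the methyl carbon C4 is bonded to N2, and C5 is joined to N2 and to its oxygen alone. C5-N2 rises to a double bond. In `O=[C:8](C1OCCO1)[O-:6]` O6 stays on C8 and bears the negative charge as drawn. So one carbon changes partners, from C5 to N2, and N2 parts from O6.

Now we walk the path, with two notes for the board. What follows is electronic energy at B3LYP-D3(BJ)/ma-def2-SVP (with p functions on hydrogen) in a conductor-like polarizable continuum model of water wherever nothing else is named, with each barrier counted from the minimum at the reactant end of the path; the geometries were optimised in that medium too. By bond order is meant the Wiberg bond order in the IAO basis, by charge the IAO charge.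

We put our finger on C4, with its old partner C5 and its new partner N2, and on N2-O6: at 3% of the stretch of the path in which the bonds change the electronic energy at B3LYP-D3(BJ)/ma-def2-SVP (with p functions on hydrogen) in a conductor-like polarizable continuum model of water is 9.1 kcal/mol above the minimum at the reactant end of the path, with C4-N2 at 2.35 Å (bond order 0.03), C4-C5 at 1.55 Å (0.94), N2-O6 at 1.66 Å (0.77).

Where on this stretch does the transition state lie? The transition state lies at 44% of the stretch of the path in which the bonds change. How high does it stand? In the calculation the climb comes out as a 25.8 kcal/mol barrier in electronic energy above the minimum at the reactant end of the path at B3LYP-D3(BJ)/ma-def2-SVP (with p functions on hydrogen) in a conductor-like polarizable continuum model of water. Beside it stands a 28.0 kcal/mol barrier in electronic energy above the minimum at the reactant end of the path at ωB97M-V/def2-TZVP//B3LYP-D3(BJ)/ma-def2-SVP (with p functions on hydrogen) in a conductor-like polarizable continuum model of water. How far have the bond changes come at that saddle point? Judged by how far the bond changes have come at the transition state, 49% on average (under 40% early, over 60% late), the transition state is central; the per cent of the stretch says where it lies on the way, which is another measure.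

N2-O6 is the one link between the two species on the right of the arrow, and C4 is the atom that changes partners. Do these bonds change together or one after the other? Along the path N2-O6 changes before C4-N2, and along the path N2-O6 changes before C4-C5. Along the path the bonds change in one stage. Where along the stretch does each bond reach the midpoint of its change? N2-O6 reaches half of its change at 30% of the stretch of the path in which the bonds change, C4-C5 reaches half of its change at 49% of that stretch, and C4-N2 reaches half of its change at 55% of that stretch.

Back to the same three bonds, C4-N2, C4-C5 and N2-O6: at 98% of the stretch of the path in which the bonds change the electronic energy at B3LYP-D3(BJ)/ma-def2-SVP (with p functions on hydrogen) in a conductor-like polarizable continuum model of water is 14.6 kcal/mol below the minimum at the reactant end of the path, with C4-N2 at 1.50 Å (bond order 0.91), C4-C5 at 2.12 Å (0.06), N2-O6 at 2.72 Å (0.01).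

At 98% of that stretch the path is not yet at its end: the energy there lies 19.4 kcal/mol above the minimum at the product end of the path. The whole step has a reaction energy of -34.0 kcal/mol in electronic energy between the minima at the two ends of the path at B3LYP-D3(BJ)/ma-def2-SVP (with p functions on hydrogen) in a conductor-like polarizable continuum model of water.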